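Start with what sits on and next to the reacting atoms in the drawing: `C/[N+:9]([CH2-:6])=[CH:1]/C#N.C[C:8]#[C:2]Br>>C[N:9]1[CH2:6][C:8](C)=[C:2](Br)[C@H:1]1C#N`. As drawn, from left to right, this step is a 1,3-dipolar cycloaddition of an azomethine ylide to an alkyne.

Notes on the ylide: N9 carries the formal positive charge and a methyl group, and it has two carbon neighbours. C1 is joined to N9 by the drawn double bond and bears one hydrogen and the cyano group. C6 is a methylene end with the formal negative charge. The alkyne has two different ends: C8 bears a methyl group, C2 bears a bromine atom, and neither carries a hydrogen.

Two bonds form, each from an end of the ylide to an end of the alkyne. C1-C2 joins the cyano-bearing carbon to the bromine-bearing carbon, and C6-C8 joins the methylene end to the methyl-bearing carbon. C2-C8 drops from the triple bond to a double bond.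

New in the product is a five-membered ring of N9, C6, C8, C2 and C1, with both formal charges gone. N9 is a neutral amine nitrogen with three single bonds, C1 is a stereocentre, C6 is a ring methylene, and the ring double bond has bromine on C2 and methyl on C8.

In this class two molecules meet at the saddle point; its barriers here are measured from the separated molecules, at B3LYP-D3(BJ)/def2-SVP, on that level's own geometries and harmonic frequencies, each gas ideal at 1 atm, 298.15 K. The Gibbs free energy of activation is the electronic barrier plus the changes in zero-point energy and thermal enthalpy, plus the entropy term, which is minus the temperature times the change in entropy. This step's barrier: 2.7 kcal/mol in electronic energy, 15.9 kcal/mol in free energy; the correction is +13.2 kcal/mol. +12.5 kcal/mol is the entropy term by itself: where two molecules moved and turned freely, one unit does so at the saddle point, and the rest has become vibration. In the 56 steps counted for this class the median correction is +12.9 kcal/mol, four in five from +12.0 kcal/mol to +14.0 kcal/mol; this step's correction lies inside that range. The rule to carry over: electronic barrier plus 12.9 kcal/mol gives the barrier in free energy, within 1.1 kcal/mol for at least four in five counted steps. The rule's answer for this step is 15.6 kcal/mol, the calculated barrier 15.9 kcal/mol; they part by 0.3 kcal/mol: inside the margin.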